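`C[Si](C)(C)[C:7]([N-:4][N+:10]#[C:8]C)=[C:9](C)[CH3:1]`

Two bonds concern us at this board: H1-C8 has to form and H1-C1 has to break. We write the reaction as drawn, `C[Si](C)(C)[C:7]([N-:4][N+:10]#[C:8]C)=[C:9](C)[CH3:1]>>C[Si](C)(C)/[C:7](=[N:4]/[N:10]=[CH:8]/C)[C:9](C)=[CH2:1]`, and read it from left to right. As drawn, from left to right, this step is a [1,6] shift of hydrogen from a methyl group, cis to the dipole on the far carbon of the vinyl group, to the nitrile carbon of an N-vinyl nitrile imine, giving an azine. This shift is one of two rival steps of this nitrile imine, and this calculation does not show it to beat the other, ring closure to a 4H-pyrazole.

Let us walk through the left-hand structure atom by atom. C1 is a methyl carbon carrying H1, and it is attached to C9, which bears a second methyl group. C9 is double-bonded to C7. C7 carries a trimethylsilyl group and is joined to N4, which has the formal negative charge. N4 is joined to N10, which has the formal positive charge, and N10 is triple-bonded to C8, the carbon with the remaining methyl group. So a chain runs from C1 through C9, C7, N4 and N10 to C8, with H1 on C1 at one end of it.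

On the right-hand side, the former H1 is bonded to C8, which keeps its methyl group and is double-bonded to N10. C1 is a methylene end. In the drawing, C1-C9 rises to a double bond, C9-C7 drops to a single bond and C7-N4 rises to a double bond. N10-C8 is drawn double where it was triple. The right-hand structure carries no formal charges.

Two conventions go on the board next. Energies are given in electronic energy at B3LYP-D3(BJ)/def2-SVP in the gas phase and a barrier is counted from the minimum at the reactant end of the path, unless something else is named. Bond orders are Wiberg bond orders in the IAO basis and charges are IAO charges. The path runs in one stage.

Now we keep our eyes on H1, with C1 on one side and C8 on the other. Where does H1 stand between C1 and C8 on the climb? 49% of the way along the stretch of the path in which the bonds change, the electronic energy at B3LYP-D3(BJ)/def2-SVP in the gas phase lies 19.1 kcal/mol above the minimum at the reactant end of the path; H1-C8 measures 1.44 Å (bond order 0.36), H1-C1 measures 1.30 Å (0.56). Where does the transition state lie? 51% of the stretch of the path in which the bonds change lies before the transition state. How high is the climb? The calculation gives a 19.3 kcal/mol barrier at B3LYP-D3(BJ)/def2-SVP in the gas phase, in electronic energy, above the minimum at the reactant end of the path. Beside it stands a 22.4 kcal/mol barrier at ωB97M-V/def2-TZVP//B3LYP-D3(BJ)/def2-SVP in the gas phase, in electronic energy, above the minimum at the reactant end of the path. How far have the two bonds changed at the transition state? At the transition state the two forming and breaking bonds stand, on average, at 46% of their change in bond order; under 40% counts as early and over 60% as late, so it is central; the per cent of the stretch measures something else, the place on the way.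

Past the transition state, what lengths do H1-C8 and H1-C1 take? 93% of the way along the stretch of the path in which the bonds change, the electronic energy at B3LYP-D3(BJ)/def2-SVP in the gas phase lies 4.4 kcal/mol above the minimum at the reactant end of the path; H1-C8 measures 1.10 Å (bond order 0.86), H1-C1 measures 1.98 Å (0.05). From the point at 93% of that stretch the energy has 28.5 kcal/mol yet to fall to the minimum at the product end of the path. The step has a reaction energy of -24.1 kcal/mol at B3LYP-D3(BJ)/def2-SVP in the gas phase, in electronic energy, between the minima at the two ends of the path.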